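Start with the bonds that have to be made and broken, and read them off the labels in `CC[C:1]#[N+:8][O-:9].CCS(=O)(=O)[C:6]#[N:3]>>CCS(=O)(=O)[c:6]1[o:9][n:8][c:1](CC)[n:3]1`. As drawn, from left to right, this step is a 1,3-dipolar cycloaddition of a nitrile oxide to a cyano group. What do you have on the left? One reactant is the nitrile oxide `CC[C:1]#[N+:8][O-:9]`: you see an ethyl group on C1, C1 triply bonded to N8, and N8 joined to O9, with a formal plus charge on N8 and a formal minus charge on O9. The other reactant is `CCS(=O)(=O)[C:6]#[N:3]`, a sulfonyl cyanide: C6 is triply bonded to N3, and C6 also carries the sulfur of an ethylsulfonyl group, a sulfur with two oxygens and an ethyl group of its own. What do you have on the right? One molecule, `CC[c:1]1[n:8][o:9][c:6](S(=O)(=O)CC)[n:3]1`, an oxadiazole with a five-membered ring and no formal charges. Which bonds are new? Two bonds form: C1-N3 joins the nitrile oxide carbon to the cyano nitrogen, and O9-C6 joins the oxide oxygen to the cyano carbon. And which bonds are gone? The drawing breaks none. In the ring, N8 stands between O9 and C1, and N3 stands between C1 and C6. The comparison is of electronic energies in the gas phase; one set of geometries, optimised at B3LYP-D3(BJ)/def2-SVP, serves both levels; by reaction energy is meant the difference between the separate, relaxed molecules of the two sides. This step's reaction energy reads -58.8 kcal/mol at M06-2X/def2-TZVP and -62.8 kcal/mol at ωB97M-V/def2-TZVP, a shift of -4.0 kcal/mol. Among the 67 steps counted for this class, the shift has its median at -3.9 kcal/mol; -4.5 kcal/mol to -2.7 kcal/mol holds eight of ten; this step is not among those counted; it lies inside that span. Given a further step of the class, take 3.9 kcal/mol off the value at M06-2X/def2-TZVP, and the result estimates that step's reaction energy at ωB97M-V/def2-TZVP, allowing 1.2 kcal/mol, that span's farthest reach from its median; the margin tells how well the one level can stand in for the other in this class, not how accurate either is. Applied to this step, the rule turns -58.8 kcal/mol into -62.7 kcal/mol (less 3.9 kcal/mol), where ωB97M-V/def2-TZVP gives -62.8 kcal/mol; the difference, 0.1 kcal/mol, is inside the margin; without the median shift the two values lie 4.0 kcal/mol apart.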